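Start with what the drawing shows, before any energy: `N#Cc1ccc(/[CH:4]=[CH:7]/[CH2:3][N:2]=[N+:5]=[N-:6])cc1>>N#Cc1ccc([C@H:4]([CH:7]=[CH2:3])[N:6]=[N+:5]=[N-:2])cc1`. On the left, the azide hangs on the methylene carbon C3 through N2, and C3 stands next to C7, which is doubly bonded to C4. C4 carries one hydrogen and the benzene ring, whose cyano group sits para to the chain. On the right, C4 keeps that ring and carries the azide as well, now through its other end, N6. N5 stays in the middle of the three nitrogens on both sides. Two bonds must change at the ends of the azide: N6-C4 forms, and N2-C3 breaks. Between them, C3-C7 rises to a double bond and C7-C4 drops to a single bond.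

As drawn, from left to right, this step is a [3,3]-sigmatropic shift of an allylic azide (Winstein rearrangement).

How high is the saddle point between these two minima? Can one number describe it, and what has to be fixed before that number means anything? The level is ωB97M-V/def2-TZVP//B3LYP-D3(BJ)/def2-SVP in the gas phase and the energies are given in electronic energy, unless something else is named; a barrier is counted from the reactant at its lowest located minimum. On that convention, the saddle point stands at a barrier of 28.3 kcal/mol in electronic energy above the reactant at its lowest located minimum at ωB97M-V/def2-TZVP//B3LYP-D3(BJ)/def2-SVP in the gas phase.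

Is that the whole account of the energy? Bare electronic energy treats the nuclei as motionless, whereas a molecule keeps some vibrational energy even at absolute zero, and that residual energy is the zero-point energy. With this term included, the saddle point stands at a barrier of 26.9 kcal/mol in electronic energy with zero-point energy above the reactant at its lowest located minimum at ωB97M-V/def2-TZVP//B3LYP-D3(BJ)/def2-SVP in the gas phase. What does the term do at the level of the geometries? Going from electronic energy to electronic energy with zero-point energy at B3LYP-D3(BJ)/def2-SVP in the gas phase lowers the barrier, counted from the reactant at its lowest located minimum, by 1.4 kcal/mol.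

The next kind to check is enthalpy, which gives a barrier of 26.6 kcal/mol in enthalpy above the reactant at its lowest located minimum at ωB97M-V/def2-TZVP//B3LYP-D3(BJ)/def2-SVP in the gas phase. Going from electronic energy to enthalpy at B3LYP-D3(BJ)/def2-SVP in the gas phase lowers the barrier, counted from the reactant at its lowest located minimum, by 1.7 kcal/mol.

And free energy? The harmonic treatment gives a barrier of 28.2 kcal/mol in free energy (harmonic, 1 atm) above the reactant at its lowest located minimum at ωB97M-V/def2-TZVP//B3LYP-D3(BJ)/def2-SVP in the gas phase. Does the handling of the low modes matter? The calculation now has a barrier of 27.7 kcal/mol in free energy (low modes after Grimme, 1 atm) above the reactant at its lowest located minimum at ωB97M-V/def2-TZVP//B3LYP-D3(BJ)/def2-SVP in the gas phase.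

The standard state remains to be tested. The harmonic treatment then gives a barrier of 28.2 kcal/mol in free energy (harmonic, 1 M) above the reactant at its lowest located minimum at ωB97M-V/def2-TZVP//B3LYP-D3(BJ)/def2-SVP in the gas phase. The treatment after Grimme gives a barrier of 27.7 kcal/mol in free energy (low modes after Grimme, 1 M) above the reactant at its lowest located minimum at ωB97M-V/def2-TZVP//B3LYP-D3(BJ)/def2-SVP in the gas phase.

A sceptic also asks what the method contributes, with the geometries left untouched. The barrier in electronic energy above the reactant at its lowest located minimum in the gas phase, always with the saddle point and the minima on both sides as optimised at B3LYP-D3(BJ)/def2-SVP, comes to 25.9 kcal/mol at B3LYP-D3(BJ)/def2-SVP, 29.6 kcal/mol at PBE0-D3(BJ)/def2-SVP, 27.2 kcal/mol at PBE0-D3(BJ)/def2-TZVP and 28.3 kcal/mol at ωB97M-V/def2-TZVP. What does each replacement do on its own? Going from B3LYP-D3(BJ)/def2-SVP to PBE0-D3(BJ)/def2-SVP//B3LYP-D3(BJ)/def2-SVP, in electronic energy in the gas phase, raises the barrier, counted from the reactant at its lowest located minimum, by 3.7 kcal/mol. The same functional with the other basis set comes next: going from B3LYP-D3(BJ)/def2-SVP to PBE0-D3(BJ)/def2-TZVP//B3LYP-D3(BJ)/def2-SVP, in electronic energy in the gas phase, raises the barrier, counted from the reactant at its lowest located minimum, by 1.3 kcal/mol.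

Where does the step lead? The path has a reaction energy of 4.3 kcal/mol in electronic energy between the minima at the two ends of the path at B3LYP-D3(BJ)/def2-SVP in the gas phase. The step has a reaction energy of 2.4 kcal/mol in electronic energy between the minima at the two ends of the path at ωB97M-V/def2-TZVP//B3LYP-D3(BJ)/def2-SVP in the gas phase.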